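`COC/[CH:2]=[CH:7]/[CH2:3][CH2:6]/[CH:9]=[CH:8]/C>>COC[C@H:2]([C@@H:8](C)[CH:9]=[CH2:6])[CH:7]=[CH2:3]`

`C/[CH:8]=[CH:9]/[CH2:6][CH2:3]/[CH:7]=[CH:2]/C(N)=O>>C[C@@H:8]([CH:9]=[CH2:6])[C@@H:2](C(N)=O)[CH:7]=[CH2:3]`

Taken from left to right as drawn, the one reaction is a Cope rearrangement and so is the other.

Both reactions share one carbon skeleton and one set of atom labels. On the left-hand side, the methoxymethyl member and the carbamoyl member each have an open chain with two carbon-carbon double bonds, C8-C9 and C7-C2, linked through the two methylene carbons C6 and C3. A methyl group sits on C8. On the right-hand side, each member has C2 and C8 directly bonded, with a vinyl group on each of them: C7 and C3 make up the one on C2, C9 and C6 the one on C8. Across the arrow, C8-C2 is a new bond and C6-C3 is lost. C7-C2 drops to a single bond, C8-C9 drops to a single bond, C3-C7 rises to a double bond and C9-C6 rises to a double bond.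

The one group that is changed sits on C2. In the methoxymethyl member it is joined through a methylene carbon that bears the methoxy oxygen; in the carbamoyl member it is joined through a carbonyl carbon that bears an amino nitrogen. On both sides of the arrow this group stands directly on C2, an atom whose bonds change.

Only the medium changes; the reaction energies stay electronic and at B3LYP-D3(BJ)/def2-SVP; for both members the reaction energy is taken between the reactant and the product, each at its lowest located minimum, right-hand side less left-hand side; which member has the lower, that is the more negative, reaction energy is said only for differences above 1.0 kcal/mol; the four numbers rest on the structures optimised in the gas phase.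

In the gas phase the reaction energy of the methoxymethyl member is 2.2 kcal/mol and that of the carbamoyl member 4.8 kcal/mol; the two differ by 2.6 kcal/mol, with the methoxymethyl member the lower.

The methoxymethyl member's reaction energy in a conductor-like polarizable continuum model of acetonitrile amounts to 2.9 kcal/mol, the carbamoyl member's to 6.6 kcal/mol; the difference comes to 3.7 kcal/mol, and the lower value belongs to the methoxymethyl member.

Subtracting the methoxymethyl member's reaction energy from the carbamoyl member's gives the energy of a formal exchange: the carbamoyl member's reaction forwards, the methoxymethyl member's backwards.

Putting the conductor-like model of acetonitrile in place of the gas phase shifts the methoxymethyl member's reaction energy by +0.7 kcal/mol and the carbamoyl member's by +1.8 kcal/mol; with its sign, the difference is +2.6 kcal/mol before and +3.7 kcal/mol after the change, 1.1 kcal/mol apart.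

Within the class (218 counted pairs from 172 reactions), this change of medium shifts a reaction energy by 0.3 kcal/mol and the difference within a pair by 0.3 kcal/mol, median sizes; in eight pairs out of ten the difference changes by at most 0.7 kcal/mol; a lower member can be named in the gas phase in 157 pairs: in the conductor-like model of acetonitrile the same member is lower in 147, the other in none, and the call is too close in 10; this pair is part of that count.

If a further pair from the class is to be judged, the difference in the conductor-like model of acetonitrile can be put equal to the one in the gas phase, a rule that is off by 0.7 kcal/mol or less eight times out of ten; the ranking is kept in 147 of 157 ranked pairs; for a single reaction energy the median shift, 0.3 kcal/mol, is not above the 0.3 kcal/mol by which a difference changes; whether the continuum model is right in itself, these counts do not say.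

Held against that rule, this pair's difference changes by 1.1 kcal/mol, outside the rule's 0.7 kcal/mol; the methoxymethyl member stays the lower member, in the gas phase and in the conductor-like model of acetonitrile.

How often such an estimate holds was counted on some computed cases of the class; for further cases it may hold less often.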